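`C[S@+:2]([CH2-:9])[CH2:3][CH:6](CC#N)CC#N`

The bonds to make and break here are H6-C9, H6-C6 and C3-S2, in `C[S@+:2]([CH2-:9])[CH2:3][CH:6](CC#N)CC#N>>C[S:2][CH3:9].N#CC[C:6](CC#N)=[CH2:3]`. As drawn, from left to right, this step is an alpha',beta elimination of a free sulfonium ylide over five centres, the ylide carbon taking the beta hydrogen, giving an alkene and a sulfide.

On the left stands one molecule, a sulfonium ylide. Sulfur S2 carries the formal plus charge and three carbons: a methyl group, the ylide carbon C9 with its formal minus charge, and the methylene carbon C3. S2 is a stereocentre, and the drawing gives its configuration. C3 is joined to C6, and C6 carries H6 and two cyanomethyl groups.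

On the right stand two neutral molecules. One is dimethyl sulfide, `C[S:2][CH3:9]`, in which C9 has become a methyl group on S2. The other is the alkene `[CH2:3]=[C:6](CC#N)CC#N`, whose methylene end is C3. H6 passes from C6 to C9: H6-C9 forms and H6-C6 breaks. C3-S2 breaks as well, which takes C3 off sulfur, and C6-C3 rises to a double bond. The reacting atoms H6, C9, S2, C3 and C6 make a ring of five atoms at the transition state.

The energies are electronic, in the gas phase; both levels are run on one set of geometries, from B3LYP-D3(BJ)/def2-SVP; reaction energies are differences between the separate, relaxed molecules of the two sides. The reaction energy of this step is -37.5 kcal/mol at B3LYP/def2-SVP, -29.7 kcal/mol at B3LYP-D3(BJ)/def2-SVP: the reaction energy shifts by +7.8 kcal/mol. Within the class, over 62 counted steps, shifts run from +5.4 kcal/mol to +10.6 kcal/mol in eight cases of ten, with a median of +7.5 kcal/mol; among those counted, this step lies inside that span. On a further step of the class, its reaction energy at B3LYP/def2-SVP plus 7.5 kcal/mol stands for the one at B3LYP-D3(BJ)/def2-SVP, with a margin of 3.1 kcal/mol, as far as that span reaches from the median; that margin is on the change of level alone. On this step: -37.5 kcal/mol plus 7.5 kcal/mol gives -30.0 kcal/mol, against -29.7 kcal/mol at B3LYP-D3(BJ)/def2-SVP, 0.3 kcal/mol away, inside the margin; taken over unchanged, the value at B3LYP/def2-SVP would lie 7.8 kcal/mol from the one at B3LYP-D3(BJ)/def2-SVP.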